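The reaction is drawn as `O=[C:2]1[CH:9]=[CH:3][C@@:6]1(F)c1cccnc1>>O=[C:2]=[CH:9]/[CH:3]=[C:6](/F)c1cccnc1`, and its left side is a four-membered ring that holds a carbonyl group. C2 bears the carbonyl oxygen. C6, its ring neighbour, bears a fluorine and a pyridine ring, and C9 and C3 carry one hydrogen each, with a double bond between them. On the right side the ring is gone: the chain runs from the oxygen through C2, C9 and C3 to C6, which keeps the fluorine and the pyridine ring. C2-C6 breaks, C2-C9 rises to a double bond, C3-C6 rises to a double bond, and C9-C3 drops to a single bond.

As drawn, from left to right, this step is an electrocyclic ring opening of a cyclobutenone to a vinylketene.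

The structures name these four bonds and give no height for the climb. How high is the barrier of this one saddle point, and how many numbers can that one barrier carry? What does the figure become when the kind of energy is exchanged, when the level is exchanged on the same geometries, and when a continuum surrounds the molecule?

The level is ωB97M-V/def2-TZVP//B3LYP-D3(BJ)/def2-SVP in the gas phase and the energies are given in electronic energy, unless something else is named; a barrier is counted from the reactant at its lowest located minimum. The calculation gives the step a barrier in electronic energy above the reactant at its lowest located minimum at ωB97M-V/def2-TZVP//B3LYP-D3(BJ)/def2-SVP in the gas phase that comes to 26.7 kcal/mol.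

The first exchange concerns the kind of energy. With zero-point energy included, the step shows a barrier in electronic energy with zero-point energy above the reactant at its lowest located minimum at ωB97M-V/def2-TZVP//B3LYP-D3(BJ)/def2-SVP in the gas phase that comes to 25.0 kcal/mol. Enthalpy gives a barrier in enthalpy above the reactant at its lowest located minimum at ωB97M-V/def2-TZVP//B3LYP-D3(BJ)/def2-SVP in the gas phase that comes to 25.1 kcal/mol. The free energy appears as a barrier in free energy (harmonic, 1 atm) above the reactant at its lowest located minimum at ωB97M-V/def2-TZVP//B3LYP-D3(BJ)/def2-SVP in the gas phase that comes to 25.2 kcal/mol, and the treatment of low modes brings a barrier in free energy (low modes after Grimme, 1 atm) above the reactant at its lowest located minimum at ωB97M-V/def2-TZVP//B3LYP-D3(BJ)/def2-SVP in the gas phase that comes to 25.1 kcal/mol. The standard state of a free energy for a dissolved species fixes the reference concentration at which that free energy is quoted. Referred to the other standard state, the step has a barrier in free energy (harmonic, 1 M) above the reactant at its lowest located minimum at ωB97M-V/def2-TZVP//B3LYP-D3(BJ)/def2-SVP in the gas phase that comes to 25.2 kcal/mol, and with the low modes treated as before it has a barrier in free energy (low modes after Grimme, 1 M) above the reactant at its lowest located minimum at ωB97M-V/def2-TZVP//B3LYP-D3(BJ)/def2-SVP in the gas phase that comes to 25.1 kcal/mol.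

The same passage can be followed on the footing of the optimisation itself. Going from electronic energy to electronic energy with zero-point energy at B3LYP-D3(BJ)/def2-SVP in the gas phase lowers the barrier, counted from the reactant at its lowest located minimum, by 1.7 kcal/mol, and going from electronic energy to enthalpy at B3LYP-D3(BJ)/def2-SVP in the gas phase lowers the barrier, counted from the reactant at its lowest located minimum, by 1.7 kcal/mol. For the free energy, going from electronic energy to free energy (harmonic, 1 atm) at B3LYP-D3(BJ)/def2-SVP in the gas phase lowers the barrier, counted from the reactant at its lowest located minimum, by 1.5 kcal/mol, and going from electronic energy to free energy (low modes after Grimme, 1 atm) at B3LYP-D3(BJ)/def2-SVP in the gas phase lowers the barrier, counted from the reactant at its lowest located minimum, by 1.6 kcal/mol.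

The second exchange keeps every geometry in place. The barrier in electronic energy above the reactant at its lowest located minimum in the gas phase, always with the saddle point and the minima on both sides as optimised at B3LYP-D3(BJ)/def2-SVP, comes to 21.9 kcal/mol at B3LYP-D3(BJ)/def2-SVP, 22.8 kcal/mol at B3LYP/6-31G(d), 25.9 kcal/mol at M06-2X/6-311+G(d,p), 25.4 kcal/mol at M06-2X/def2-TZVP and 26.7 kcal/mol at ωB97M-V/def2-TZVP. Set against the level of the geometries, in electronic energy in the gas phase, the change from B3LYP-D3(BJ)/def2-SVP to B3LYP/6-31G(d)//B3LYP-D3(BJ)/def2-SVP moves the barrier, counted from the reactant at its lowest located minimum, by 0.9 kcal/mol, which counts as about the same. For the two remaining comparisons, in electronic energy in the gas phase, the change from B3LYP-D3(BJ)/def2-SVP to M06-2X/6-311+G(d,p)//B3LYP-D3(BJ)/def2-SVP raises the barrier, counted from the reactant at its lowest located minimum, by 4.0 kcal/mol, and in electronic energy in the gas phase, the change from B3LYP-D3(BJ)/def2-SVP to M06-2X/def2-TZVP//B3LYP-D3(BJ)/def2-SVP raises the barrier, counted from the reactant at its lowest located minimum, by 3.5 kcal/mol.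

The last variation surrounds the molecule with a continuum. For one solvent, going from the gas phase to a conductor-like polarizable continuum model of acetonitrile at B3LYP-D3(BJ)/def2-SVP, in electronic energy, raises the barrier, counted from the reactant at its lowest located minimum, by 1.2 kcal/mol, and going from the gas phase to the SMD (solvation model based on density) continuum model of acetonitrile at B3LYP-D3(BJ)/def2-SVP, in electronic energy, raises the barrier, counted from the reactant at its lowest located minimum, by 1.6 kcal/mol. For the other solvent, going from the gas phase to a conductor-like polarizable continuum model of toluene at B3LYP-D3(BJ)/def2-SVP, in electronic energy, moves the barrier, counted from the reactant at its lowest located minimum, by 0.7 kcal/mol, which counts as about the same, and going from the gas phase to the SMD (solvation model based on density) continuum model of toluene at B3LYP-D3(BJ)/def2-SVP, in electronic energy, raises the barrier, counted from the reactant at its lowest located minimum, by 1.1 kcal/mol.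

Where does the step lead? The ring opening has a reaction energy of -3.1 kcal/mol in electronic energy between the minima at the two ends of the path at ωB97M-V/def2-TZVP//B3LYP-D3(BJ)/def2-SVP in the gas phase. It also has a reaction energy of -8.0 kcal/mol in electronic energy between the minima at the two ends of the path at B3LYP-D3(BJ)/def2-SVP in the gas phase.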